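Let us begin with what sits around the reacting atoms in `CO[C:8]([O:4][C@@H:1](c1cccc(F)c1)[CH:3]=[CH2:9])=[CH2:6]`. C8 carries a methoxy group and O4, and it ends in the methylene carbon C6. C1 carries a hydrogen, O4, a phenyl ring with a meta fluorine, and a vinyl group made of C3 and C9.

We write the whole step as `CO[C:8]([O:4][C@@H:1](c1cccc(F)c1)[CH:3]=[CH2:9])=[CH2:6]>>CO[C:8](=[O:4])[CH2:6][CH2:9]/[CH:3]=[CH:1]\c1cccc(F)c1`.

The step drawn here, read from left to right, is a Claisen-type [3,3]-sigmatropic rearrangement of an allyl vinyl or allyl aryl ether, sulfide or amine.

C6-C9 forms and O4-C1 breaks. C8-O4 and C1-C3 each rise to a double bond, while C6-C8 and C3-C9 each drop to a single bond. At the saddle point the six reacting atoms form a ring, a boat.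

What would one say from the structures alone? The forecaster reasoned that the alkoxy group on C8 would make C6 more nucleophilic and ease the cleavage of O4-C1. It reasoned that the fluorophenyl group would stabilize the positive and radical character developing at C1. The forecaster thought the meta fluorine would perturb this only weakly. The forecaster judged the boat a less favourable fold than the chair, and it reasoned that this would push the barrier back up.

For the overall energy, the forecaster reasoned that the step would trade a carbon-oxygen single bond and a carbon-carbon pi bond for a carbonyl pi bond and a carbon-carbon sigma bond. The forecaster expected that exchange to make the step clearly downhill. It thought the new alkene would gain conjugation with the ring, and it expected the cis arrangement of aryl group and chain to cost a little.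

Now we fix our convention. Unless something else is named, an energy here is an electronic energy at ωB97M-V/def2-TZVP on geometries from B3LYP-D3(BJ)/def2-SVP in the gas phase and a barrier is counted from the reactant at its lowest located minimum.

On that footing the calculation finds a 27.9 kcal/mol barrier above the reactant at its lowest located minimum, in electronic energy at ωB97M-V/def2-TZVP//B3LYP-D3(BJ)/def2-SVP in the gas phase. The blind forecast of 26.0 kcal/mol for the barrier in electronic energy above the reactant at its lowest located minimum at ωB97M-V/def2-TZVP//B3LYP-D3(BJ)/def2-SVP in the gas phase came out 1.9 kcal/mol too low, which counts as a hit.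

Let us walk through the kinds of energy. Zero-point energy is the vibrational energy that a molecule keeps even in its lowest vibrational state. Adding it, we have a 26.5 kcal/mol barrier above the reactant at its lowest located minimum, in electronic energy with zero-point energy at ωB97M-V/def2-TZVP//B3LYP-D3(BJ)/def2-SVP in the gas phase. Next on the board comes a 26.3 kcal/mol barrier above the reactant at its lowest located minimum, in enthalpy at ωB97M-V/def2-TZVP//B3LYP-D3(BJ)/def2-SVP in the gas phase. Free energy brings a 27.5 kcal/mol barrier above the reactant at its lowest located minimum, in free energy (harmonic, 1 atm) at ωB97M-V/def2-TZVP//B3LYP-D3(BJ)/def2-SVP in the gas phase. With the low modes treated differently we write a 27.0 kcal/mol barrier above the reactant at its lowest located minimum, in free energy (low modes after Grimme, 1 atm) at ωB97M-V/def2-TZVP//B3LYP-D3(BJ)/def2-SVP in the gas phase. The change of standard state gives a 27.5 kcal/mol barrier above the reactant at its lowest located minimum, in free energy (harmonic, 1 M) at ωB97M-V/def2-TZVP//B3LYP-D3(BJ)/def2-SVP in the gas phase and a 27.0 kcal/mol barrier above the reactant at its lowest located minimum, in free energy (low modes after Grimme, 1 M) at ωB97M-V/def2-TZVP//B3LYP-D3(BJ)/def2-SVP in the gas phase.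

From where do we count? The minimum at the reactant end of the path is a starting point of its own, and from it we count a 19.1 kcal/mol barrier above the minimum at the reactant end of the path, in electronic energy at ωB97M-V/def2-TZVP//B3LYP-D3(BJ)/def2-SVP in the gas phase.

Where does the step lead?

The path shows a reaction energy of -42.6 kcal/mol between the minima at the two ends of the path, in electronic energy at ωB97M-V/def2-TZVP//B3LYP-D3(BJ)/def2-SVP in the gas phase.

We also have a reaction energy of -41.9 kcal/mol between the minima at the two ends of the path, in electronic energy at B3LYP-D3(BJ)/def2-SVP in the gas phase.

The step shows a reaction energy of -36.3 kcal/mol between the reactant and the product, each at its lowest located minimum, in electronic energy at ωB97M-V/def2-TZVP//B3LYP-D3(BJ)/def2-SVP in the gas phase.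

The blind forecast of -27.0 kcal/mol for the reaction energy in electronic energy between the reactant and the product, each at its lowest located minimum at ωB97M-V/def2-TZVP//B3LYP-D3(BJ)/def2-SVP in the gas phase came out 9.3 kcal/mol too high.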